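`CC(C)[N-:4]/[N+:3](C)=[N:6]/C.[CH:7]#[CH:8]`

Notes to self on who sits where. N4 carries an isopropyl group and is drawn with a minus sign. N3, its neighbour, carries a methyl group and is drawn with a plus sign. N6 carries the other methyl group and is drawn double to N3, so N3 stands in the middle of a chain of three nitrogens, with N4 and N6 as the two ends. On the other partner, C7 and C8 hold one hydrogen each and nothing else. The two ends of the nitrogen chain differ, isopropyl on one and methyl on the other, while the two carbons are alike as drawn.

The step as drawn: `CC(C)[N-:4]/[N+:3](C)=[N:6]/C.[CH:7]#[CH:8]>>CC(C)[N:4]1[N:3](C)[N:6](C)[CH:7]=[CH:8]1`. The step drawn here, read from left to right, is a 1,3-dipolar cycloaddition of an azimine to an alkyne.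

Reading the two sides against each other: two bonds form, N6-C7 and N4-C8. The product holds a five-membered ring, and by the labels it runs N4, N3, N6, C7, C8 and back to N4. N6-N3 is drawn double on the left and single on the right. C7-C8 is drawn triple on the left and double on the right. In the product N3 and N4 carry no signs. Every group stays where it was: isopropyl on N4, methyl on N3 and N6, a hydrogen on each of C7 and C8.

Three things are open, and I take each one as the path reaches it. Conventions for these notes: barriers are counted from the complex of the two partners; unless something else is named they are given in electronic energy, in the gas phase, at B3LYP-D3(BJ)/def2-SVP. Also, by bond order is meant the Wiberg bond order in the IAO basis, by charge the IAO charge.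

The two gaps to watch are N6-C7 and N4-C8. 26% into the stretch of the path in which the bonds change, the electronic energy at B3LYP-D3(BJ)/def2-SVP in the gas phase stands at 15.4 kcal/mol above the complex of the two partners; N6-C7 is 2.26 Å long (bond order 0.19), N4-C8 is 2.37 Å long (0.17).

Where does the transition state lie? The transition state lies at 42% of the stretch of the path in which the bonds change.

How high is the barrier there? The calculation gives a barrier in electronic energy above the complex of the two partners at B3LYP-D3(BJ)/def2-SVP in the gas phase that comes to 17.3 kcal/mol, and beside it stands a barrier in electronic energy above the complex of the two partners at ωB97M-V/def2-TZVP//B3LYP-D3(BJ)/def2-SVP in the gas phase that comes to 19.7 kcal/mol.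

How far have the bond changes come at that saddle point? Judged by how far the bond changes have come at the transition state, 31% on average (under 40% early, over 60% late), the transition state is early; the per cent of the stretch says where it lies on the way, which is another measure. The path runs in one stage.

Now the same two gaps again, N6-C7 and N4-C8. 77% into the stretch of the path in which the bonds change, the electronic energy at B3LYP-D3(BJ)/def2-SVP in the gas phase stands at 4.8 kcal/mol below the complex of the two partners; N6-C7 is 1.65 Å long (bond order 0.88), N4-C8 is 1.87 Å long (0.77). At 77% of that stretch the path is not yet at its end: the energy there lies 41.9 kcal/mol above the minimum at the product end of the path. The step as a whole comes out with a reaction energy of -46.7 kcal/mol in electronic energy between the minima at the two ends of the path at B3LYP-D3(BJ)/def2-SVP in the gas phase.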